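What changes in this step between a ketene and cyclopropene, and what does the calculation give for its barrier?

Take the step as drawn: `C=C[C:4](C)=[C:8]=O.C1[CH:1]=[CH:5]1>>C=C[C@:4]1(C)[C:8](=O)[C@H:1]2C[C@@H:5]12`. The step drawn here, read from left to right, is a [2+2] cycloaddition of a ketene with an alkene to a cyclobutanone.

C4 of the ketene carries a methyl group and a vinyl group and is double-bonded to C8, which carries the oxygen. In cyclopropene, C1 and C5 share the ring's double bond, each bears one hydrogen, and both are joined to the ring's methylene carbon. Two bonds form, C4-C5 and C8-C1. C4-C8 drops to a single bond, and C1-C5 drops to a single bond. New in the product is a four-membered ring of C4, C8, C1 and C5, fused along C1-C5 to the three-membered ring. C4 now bears the methyl group, the vinyl group, C8 and C5, and C8 is a ring carbonyl carbon bonded to C1.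

Barriers from the separated molecules, in electronic energy, in the gas phase, on geometries optimised at B3LYP-D3(BJ)/def2-SVP. Between M06-2X/def2-TZVP and ωB97M-V/def2-TZVP this step's barrier moves by +0.3 kcal/mol: from 21.1 kcal/mol to 21.4 kcal/mol. In its class, 76 steps computed alike, the same change comes to 0.0 kcal/mol in the median and to between -0.5 kcal/mol and +0.5 kcal/mol in eight of ten: this step lies inside that span. The class's median move is small, 0.0 kcal/mol, so it is the allowance that counts; for a next step of this class computed alike, add the class's median to its barrier at M06-2X/def2-TZVP and allow 0.5 kcal/mol either way for the barrier at ωB97M-V/def2-TZVP: of the steps counted, eight of ten or more bear that out. With nothing added this step's barrier at M06-2X/def2-TZVP lies 0.3 kcal/mol from the one at ωB97M-V/def2-TZVP; the class's median brings it to 21.1 kcal/mol, which is 0.3 kcal/mol off: within the allowance. This step is one of the 76 steps counted.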